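Question: for the fragmentation `C[CH:8](C)[CH2:3][CH:1](O)[CH:7]=O>>O[CH:1]=[CH2:3].C[CH:8](C)[CH:7]=O`, how high is the barrier, how long are the breaking bonds at the saddle point, and where between reactant and products does that saddle point stand?

The forecaster thought at once of a four-centre shift of an alkyl group. It reasoned that C8 would have to be weakly attached to two carbons at the same moment. The forecaster argued that no orbital arrangement would let the migrating carbon keep good bonding throughout, and that the barrier should therefore be very high. It expected the cost to exceed that of a six-centre hydrogen transfer.

The forecaster judged that the substituents would help only slightly. The hydroxyl group on C1 was thought to feed electron density toward the growing double bond. The carbonyl group was expected to make C7 an acceptable landing place for C8. The forecaster assumed that a branched C8 could carry some positive charge during the shift. In the forecaster's view none of this would offset the cost of the four-centre arrangement. Both breaking bonds were expected to be stretched clearly beyond a normal single bond, and C8-C3 was guessed to be a little longer than C1-C7. The forecaster concluded that the transition state should be central.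

What the drawn structures show is this. The reactant `C[CH:8](C)[CH2:3][CH:1](O)[CH:7]=O` carries the isopropyl carbon C8 on C3, and the aldehyde carbon C7 on C1, which also bears the hydroxyl group. In the products `O[CH:1]=[CH2:3]` and `C[CH:8](C)[CH:7]=O`, C8 is bonded to C7. Between the two pictures C8-C7 forms, C1-C7 breaks, C8-C3 breaks, and C1-C3 rises to a double bond. The reacting atoms form a ring of four atoms at the transition state.

The saddle point and the energies are the RGD1 data set's: electronic energies at B3LYP-D3/TZVP in the gas phase, each side as the set optimised it, each molecule on its own. The set assigned the saddle point to this reaction with a trained classifier and reports no path followed from it at a DFT level. Bond orders (Wiberg, IAO basis) and IAO charges are ours, at B3LYP-D3(BJ)/def2-SVP on the set's geometries.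

The geometry comes before the energies. For the bond between the hydroxyl-bearing carbon and the aldehyde carbon, the optimised saddle point has C1-C7 measuring 1.71 Å at the transition state. On this distance, the forecast of 2.10 Å for C1-C7 came out 0.39 Å too long. The bond that ties the isopropyl carbon to the methylene group appears with C8-C3 measuring 2.37 Å. The forecast of 2.20 Å for C8-C3 came out 0.17 Å too short. The new bond is described by C8-C7 measuring 2.04 Å.

The bond orders describe the same picture from another side. The ring shows a C1-C7 bond order of 0.63, a C8-C3 bond order of 0.26 and a C8-C7 bond order of 0.45. The bond that becomes the double bond of the enol has a C1-C3 bond order of 1.16. Expressed as shares, C8-C3 has made 74% of its change in bond order, and C1-C7 has made 35% of its change in bond order. For the forming bond, C8-C7 has made 46% of its change in bond order. Across the ring, on average the three forming and breaking bonds stand at 52% of their change in bond order. The analysis of the changing bonds assigns a synchronicity of 0.79 at the transition state. As to where the saddle point stands, the blind forecast that the transition state would be central holds: the saddle point is central.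

Now the energies. The fragmentation comes with a 21.4 kcal/mol reaction energy. The back reaction faces a reverse barrier above the separate products that comes to 67.0 kcal/mol. In the forward direction the calculation finds an 88.4 kcal/mol barrier above the reactant. Regarding that height, the blind forecast of 70.0 kcal/mol for the barrier came out 18.4 kcal/mol too low.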